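A: Take the reaction as drawn, `[H]/[N:1]=[C:8](\O)[CH:3]1[N:4]=[C:6]1C(N)=O>>NC(=O)[c:6]1[n:4][cH:3][c:8](O)[nH:1]1`. On the left stands a three-membered ring of C3, N4 and C6, with a double bond between C6 and N4. C6 carries the carboxamide group. C3 carries one hydrogen and the C8 side chain, where C8 bears a hydroxy group and a double bond to N1, and N1 bears a hydrogen.

B: So what must change to reach the right-hand side?

A: N1-C6 forms and C6-C3 breaks. The three-membered ring is lost, and a five-membered ring of N1, C8, C3, N4 and C6 closes. In the same step N1-C8 drops to a single bond and C8-C3 rises to a double bond. The carboxamide group stays on C6, and the hydroxy group stays on C8.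

B: Which structures do your energies rest on?

A: The saddle point and the minima on both sides were optimised at B3LYP-D3(BJ)/def2-SVP, and every other level is a single point on those structures.

B: Then two questions are open. How high is the barrier to this ring change, and what does each single point give for it?

A: Barriers are counted from the minimum at the reactant end of the path; unless something else is named they are given in electronic energy, in the gas phase, at B3LYP-D3(BJ)/def2-SVP. For this step the calculation finds a barrier of 51.5 kcal/mol in electronic energy above the minimum at the reactant end of the path at B3LYP-D3(BJ)/def2-SVP in the gas phase.

B: Now the first single point.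

A: With the same basis set, it gives a barrier of 52.2 kcal/mol in electronic energy above the minimum at the reactant end of the path at B3LYP/def2-SVP//B3LYP-D3(BJ)/def2-SVP in the gas phase.

B: And the remaining one?

A: That single point comes to a barrier of 50.3 kcal/mol in electronic energy above the minimum at the reactant end of the path at M06-2X/def2-TZVP//B3LYP-D3(BJ)/def2-SVP in the gas phase.

B: What separates the two ends of the path?

A: On the optimised structures there is a reaction energy of -58.0 kcal/mol in electronic energy between the minima at the two ends of the path at B3LYP-D3(BJ)/def2-SVP in the gas phase. The first single point has a reaction energy of -57.5 kcal/mol in electronic energy between the minima at the two ends of the path at B3LYP/def2-SVP//B3LYP-D3(BJ)/def2-SVP in the gas phase. The remaining one has a reaction energy of -53.1 kcal/mol in electronic energy between the minima at the two ends of the path at M06-2X/def2-TZVP//B3LYP-D3(BJ)/def2-SVP in the gas phase.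

B: Back to the barrier, then, and to the shifts. What does the dispersion term do?

A: At B3LYP-D3(BJ)/def2-SVP, in electronic energy, the D3(BJ) dispersion term moves the barrier, counted from the minimum at the reactant end of the path, by 0.8 kcal/mol, which counts as about the same.

B: And the last level, M06-2X/def2-TZVP?

A: Set against B3LYP-D3(BJ)/def2-SVP, M06-2X/def2-TZVP//B3LYP-D3(BJ)/def2-SVP lowers the barrier, counted from the minimum at the reactant end of the path, by 1.2 kcal/mol, both in electronic energy in the gas phase.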